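`CC(=O)/[CH:7]=[N+:1](/C)[O-:9].C[C:5]#[C:3]c1ncco1`

Bonds to watch here are C7-C5 and O9-C3, both missing on the left of this reaction: `CC(=O)/[CH:7]=[N+:1](/C)[O-:9].C[C:5]#[C:3]c1ncco1>>CC(=O)[C@H:7]1[N:1](C)[O:9][C:3](c2ncco2)=[C:5]1C`.

As drawn, from left to right, this step is a 1,3-dipolar cycloaddition of a nitrone to an alkyne.

Both bonds form in this step, and no bond breaks outright as drawn: C7-N1 drops to a single bond, and C5-C3 goes from triple to double. Reading the left side: C7 carries the acetyl group and a double bond to N1; N1 carries a methyl group and O9, with the formal plus on N1 and the formal minus on O9. In the alkyne, C5 carries a methyl group and C3 carries the five-membered ring with its nitrogen and oxygen. On the right, C7, N1, O9, C3 and C5 make up a neutral five-membered ring, with C5-C3 as its double bond. The methyl-bearing alkyne carbon is now attached to C7, and the ring-bearing one to O9.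

The saddle point and the minima on both sides were optimised at B3LYP-D3(BJ)/def2-SVP. There the reacting atoms form a ring of five atoms, and the carbonyl group on C7 is s-trans. Every other level here is a single point on those geometries.

Open questions for later me: how high is the barrier at the geometry's own level, what does each single point give, and how large is each shift?

What follows is electronic energy at B3LYP-D3(BJ)/def2-SVP in the gas phase, with each barrier counted from the complex of the two partners, wherever nothing else is named. The geometry's own level has a 21.4 kcal/mol barrier above the complex of the two partners, in electronic energy at B3LYP-D3(BJ)/def2-SVP in the gas phase. A single point with just the basis set exchanged comes to a 20.3 kcal/mol barrier above the complex of the two partners, in electronic energy at B3LYP-D3(BJ)/6-31G(d)//B3LYP-D3(BJ)/def2-SVP in the gas phase. The second single point exchanges the functional, keeps the basis set of the geometry, and gives an 18.9 kcal/mol barrier above the complex of the two partners, in electronic energy at PBE0-D3(BJ)/def2-SVP//B3LYP-D3(BJ)/def2-SVP in the gas phase. The third exchanges the functional again, on that same basis set, and has a 22.6 kcal/mol barrier above the complex of the two partners, in electronic energy at ωB97X-D/def2-SVP//B3LYP-D3(BJ)/def2-SVP in the gas phase.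

Now the two ends of the path. The geometry's own level has a -33.5 kcal/mol reaction energy between the minima at the two ends of the path, in electronic energy at B3LYP-D3(BJ)/def2-SVP in the gas phase. The single point with the exchanged basis set has a -35.3 kcal/mol reaction energy between the minima at the two ends of the path, in electronic energy at B3LYP-D3(BJ)/6-31G(d)//B3LYP-D3(BJ)/def2-SVP in the gas phase. The second single point comes to a -42.1 kcal/mol reaction energy between the minima at the two ends of the path, in electronic energy at PBE0-D3(BJ)/def2-SVP//B3LYP-D3(BJ)/def2-SVP in the gas phase. The third gives a -40.9 kcal/mol reaction energy between the minima at the two ends of the path, in electronic energy at ωB97X-D/def2-SVP//B3LYP-D3(BJ)/def2-SVP in the gas phase.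

Last, the barrier shifts against the geometry's own level, in the same order. Starting with the exchanged basis set, in electronic energy in the gas phase, the change from B3LYP-D3(BJ)/def2-SVP to B3LYP-D3(BJ)/6-31G(d)//B3LYP-D3(BJ)/def2-SVP lowers the barrier, counted from the complex of the two partners, by 1.1 kcal/mol. For the second single point, in electronic energy in the gas phase, the change from B3LYP-D3(BJ)/def2-SVP to PBE0-D3(BJ)/def2-SVP//B3LYP-D3(BJ)/def2-SVP lowers the barrier, counted from the complex of the two partners, by 2.5 kcal/mol. And for the third, in electronic energy in the gas phase, the change from B3LYP-D3(BJ)/def2-SVP to ωB97X-D/def2-SVP//B3LYP-D3(BJ)/def2-SVP raises the barrier, counted from the complex of the two partners, by 1.2 kcal/mol.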